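`C[Si](C)(C)[CH:4]=[N+:5]=[N-:9].C1COC([C:3]#[CH:7])O1`

What does exchanging the 1,3-dioxolan-2-yl group on C3 of the alkyne for an oxazol-2-yl group do to the barrier and the transition state of this cycloaddition with a silyl diazo compound?

The reaction of the first member is drawn as `C[Si](C)(C)[CH:4]=[N+:5]=[N-:9].C1COC([C:3]#[CH:7])O1>>C[Si](C)(C)[C@H:4]1[N:5]=[N:9][CH:7]=[C:3]1C1OCCO1`. The diazo partner `C[Si](C)(C)[CH:4]=[N+:5]=[N-:9]` is the same in both members, and its carbon C4 bears the trimethylsilyl group and one hydrogen. The terminal alkyne carbon C7 bears a hydrogen, and C3 bears the group that varies. The bonds that form are C4-C3 and N9-C7, and C4, N5, N9, C7 and C3 close a ring of five atoms. In the drawn product `C[Si](C)(C)[C@H:4]1[N:5]=[N:9][CH:7]=[C:3]1C1OCCO1`, C4-N5 is a single bond, while C3-C7 and N5-N9 are double bonds.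

The alkyne `[CH:7]#[C:3]C1OCCO1` of the first member gives way to `[CH:7]#[C:3]c1ncco1` in the second. The varied group sits directly on C3, one end of the forming bond C4-C3, and C7 stands next to it. In the 1,3-dioxolan-2-yl group the carbon bound to C3 is a saturated ring carbon bearing two oxygens. In the oxazol-2-yl group the carbon bound to C3 is a ring carbon between the ring nitrogen and the ring oxygen, and it is part of a double bond.

The forecaster reasoned that a diazo compound of this kind would react chiefly through its high-lying occupied orbital. It reasoned that the barrier would fall as the empty orbital of the alkyne fell. The forecaster thought the 1,3-dioxolan-2-yl group could not conjugate with the triple bond. The forecaster expected the oxazol-2-yl ring to conjugate with the alkyne and to lower its acceptor orbital. The forecaster concluded that the oxazol-2-yl member would have the lower barrier, and it guessed a size for the gap as well.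

Energies are given in electronic energy at ωB97M-V/def2-TZVP//B3LYP-D3(BJ)/def2-SVP in the gas phase and a barrier is counted from the complex of the two partners, unless something else is named. On the order of the two members, the blind forecast that the oxazol-2-yl member would have the lower barrier holds: the barrier in electronic energy above the complex of the two partners at ωB97M-V/def2-TZVP//B3LYP-D3(BJ)/def2-SVP in the gas phase for the 1,3-dioxolan-2-yl member, 19.9 kcal/mol, is higher than that for the oxazol-2-yl member, 18.4 kcal/mol. The blind forecast of 3.0 kcal/mol for the gap by which the oxazol-2-yl member would lie below the other, both barriers taken in electronic energy above the complex of the two partners at ωB97M-V/def2-TZVP//B3LYP-D3(BJ)/def2-SVP in the gas phase, came out 1.5 kcal/mol too large, which counts as a hit.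

For the exchange on C3, the barrier in electronic energy above the complex of the two partners at ωB97M-V/def2-TZVP//B3LYP-D3(BJ)/def2-SVP in the gas phase of the 1,3-dioxolan-2-yl member lies 1.5 kcal/mol above that of the oxazol-2-yl member.

The question now goes to the transition states, and to C4-C3, the forming bond at the changed carbon. C4-C3 at the transition state of the oxazol-2-yl member, 2.28 Å, is longer than that bond at the transition state of the 1,3-dioxolan-2-yl member, 2.24 Å. The other forming bond ends on C7, the neighbour of C3. N9-C7 at the transition state of the 1,3-dioxolan-2-yl member, 2.26 Å, is longer than that bond at the transition state of the oxazol-2-yl member, 2.21 Å.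

Bond lengths leave open how far each member has come along the path. By bond order is meant the Wiberg bond order in the IAO basis, at B3LYP-D3(BJ)/def2-SVP. For the two forming bonds, the mean share of their change in bond order that the two forming bonds have made at the transition state of the oxazol-2-yl member, 26%, and that at the transition state of the 1,3-dioxolan-2-yl member, 26%, are about the same. On the position along the path, the transition state is early in both members. As for how evenly the two bonds change, the synchronicity at the transition state of the oxazol-2-yl member, 0.95, is larger than that at the transition state of the 1,3-dioxolan-2-yl member, 0.89.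

There remains the far end of the path, the ring product of each member. There, the reaction energy in electronic energy between the minima at the two ends of the path at ωB97M-V/def2-TZVP//B3LYP-D3(BJ)/def2-SVP in the gas phase for the oxazol-2-yl member, -56.9 kcal/mol, is lower than that for the 1,3-dioxolan-2-yl member, -54.9 kcal/mol.

The geometry's own level can be read beside all this. The calculation also has a barrier for the oxazol-2-yl member of 17.1 kcal/mol in electronic energy above the complex of the two partners at B3LYP-D3(BJ)/def2-SVP in the gas phase. Its counterpart is a barrier for the 1,3-dioxolan-2-yl member of 17.4 kcal/mol in electronic energy above the complex of the two partners at B3LYP-D3(BJ)/def2-SVP in the gas phase.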